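`c1ccc([C:4]#[N+:2][CH2-:9])cc1.Fc1c(F)c(F)c([C:3]#[CH:5])c(F)c1F>>Fc1c(F)c(F)c([C:3]2=[CH:5][CH2:9][N:2]=[C:4]2c2ccccc2)c(F)c1F`

`c1ccc([C:4]#[N+:2][CH2-:9])cc1.c1cc([C:3]#[CH:5])ccn1>>c1ccc([C:4]2=[N:2][CH2:9][CH:5]=[C:3]2c2ccncc2)cc1`

The pair shown is made of two reactions of a single class: from left to right as drawn, a 1,3-dipolar cycloaddition of a nitrile ylide to an alkyne each time.

The single change between the two drawings is the ring on C3: the pentafluorophenyl member carries a benzene ring with five fluorines there, the 4-pyridyl member a pyridine ring bonded through the carbon opposite its nitrogen. On the left-hand side of each member stand two separate molecules, the nitrile ylide and a terminal alkyne. The ylide is a chain of three atoms, C9, N2 and C4, with a negative charge on the methylene carbon C9, a positive charge on N2 and a phenyl group on C4. The alkyne is C3 and C5, with the changed ring on C3 and a hydrogen on C5. On the right-hand side of each member stands one molecule with a five-membered ring. Going round that ring gives C3, C5, C9, N2, C4 and back to C3. Two new bonds make it: C4-C3 forms and C9-C5 forms. C3-C5 is a triple bond on the left-hand side and a double bond on the right-hand side. The triple bond between C4 and N2 on the left is a double bond in the ring, and the two charges are gone. The changed ring sits directly on C3 on both sides, on an atom whose bonds change: on the alkyne carbon at the left, on a ring carbon at the right.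

The reaction energies compared are electronic ones, for the gas phase; right-hand side less left-hand side, taken between the separate, relaxed molecules of the two sides: that is either member's reaction energy; lower means further towards the negative; at 1.0 kcal/mol or less apart, two reaction energies are too close to call; the structures of reactants and products were optimised once, at B3LYP-D3(BJ)/def2-SVP, and both levels use them.

The pentafluorophenyl member has a reaction energy of -93.1 kcal/mol at B3LYP-D3(BJ)/def2-SVP, the 4-pyridyl member one of -91.6 kcal/mol; the pentafluorophenyl member's reaction energy is the lower of the two, by 1.5 kcal/mol.

At ωB97M-V/def2-TZVP the reaction energy of the pentafluorophenyl member is -97.2 kcal/mol and that of the 4-pyridyl member -95.8 kcal/mol; the difference comes to 1.4 kcal/mol, and the lower value belongs to the pentafluorophenyl member.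

Run the 4-pyridyl member's reaction forwards and the pentafluorophenyl member's backwards, on paper: the energy of that exchange is the 4-pyridyl member's reaction energy less the pentafluorophenyl member's.

Putting ωB97M-V/def2-TZVP in place of B3LYP-D3(BJ)/def2-SVP shifts the pentafluorophenyl member's reaction energy by -4.1 kcal/mol and the 4-pyridyl member's by -4.2 kcal/mol; that takes the difference from +1.5 kcal/mol to +1.4 kcal/mol: a change of 0.1 kcal/mol.

From 187 reactions of this class 175 pairs were formed and counted: the median shift of a reaction energy is 2.7 kcal/mol in size, the median change of a difference 0.3 kcal/mol; eight in ten differences change by 0.8 kcal/mol or less; for the 99 pairs that can be ranked at B3LYP-D3(BJ)/def2-SVP, the ranking at ωB97M-V/def2-TZVP is the same in 86, reversed in none and too close to call in 13; this pair is part of that count.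

On a further pair from this class, no correction is applied: the difference at B3LYP-D3(BJ)/def2-SVP is taken over at ωB97M-V/def2-TZVP, and eight times out of ten that misses by 0.8 kcal/mol or less; the lower member stays the lower in 86 of 99 pairs that can be ranked; single reaction energies are shifted at least twice as much, 2.7 kcal/mol against 0.3 kcal/mol in the median; what is measured is the change of level, not the error of either level.

This pair: a change of 0.1 kcal/mol in the difference, within the 0.8 kcal/mol that covers eight pairs in ten; at B3LYP-D3(BJ)/def2-SVP as at ωB97M-V/def2-TZVP, the lower reaction energy belongs to the pentafluorophenyl member.

How often such an estimate holds was counted on some computed cases of the class; for further cases it may hold less often.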